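`[H]/N=[C:9]([C:6](C)=O)/[CH:5]=[CH:3]\[CH3:8]`

Both reactions share the same carbon and nitrogen skeleton around the reacting atoms, and both make the same fragment `[CH2:8]=[CH:3][CH:5]=[C:9]=N`. In each, H8 leaves the methyl carbon C8 and is taken up by the carbonyl carbon C6, while C6 parts from the imine carbon C9. Thus C6-H8 forms, and C8-H8 and C6-C9 break. The reacting atoms form a ring of six atoms at the transition state. The labelled equation for the methyl member is `[H]/N=[C:9]([C:6](C)=O)/[CH:5]=[CH:3]\[CH3:8]>>C[CH:6]=O.N=[C:9]=[CH:5][CH:3]=[CH2:8]`.

What differs is the group on C6. In `[H]/N=[C:9](/[CH:5]=[CH:3]\[CH3:8])[C:6](C)=O` it is a methyl group, in `[H]/N=[C:9](/[CH:5]=[CH:3]\[CH3:8])[C:6](=O)O` a hydroxy group. The changed group stands directly on an atom that takes on one bond and gives up another. How high is each barrier? How far has each bond come at the saddle point, and what charge does C6 carry there?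

For the energies, the level is ωB97M-V/def2-TZVP//B3LYP-D3(BJ)/def2-SVP in the gas phase and the energies are given in electronic energy, unless something else is named; a barrier is counted from the minimum at the reactant end of the path. According to the calculation, going from the methyl member to the hydroxy member raises the barrier in electronic energy above the minimum at the reactant end of the path at ωB97M-V/def2-TZVP//B3LYP-D3(BJ)/def2-SVP in the gas phase by 2.3 kcal/mol, from 65.9 kcal/mol to 68.2 kcal/mol.

The transition states are described through bond orders and atomic charges; the bond orders are of Wiberg's kind, in the IAO basis and the charges are IAO charges, at B3LYP-D3(BJ)/def2-SVP. The charge on the substituted carbon is the natural starting point, and here the charge on C6 at the transition state of the methyl member, 0.25 e, is more negative than that at the transition state of the hydroxy member, 0.37 e. The two bonds that C6 itself makes and gives up come next, along with the charges on their other atoms: the two members are about the same in the share of its change in bond order that C6-H8 has made, the share of its change in bond order that C6-C9 has made, the charge on H8 and the charge on C9, all at the transition state.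

The remaining breaking bond lies at the other end of the ring. In the computed structures, C8-H8 has made 60% of its change in bond order at the transition state of the methyl member, whereas C8-H8 has made 55% of its change in bond order at the transition state of the hydroxy member. The carbon that releases the hydrogen appears as C8 with a charge of -0.33 e at the transition state of the methyl member and as C8 with a charge of -0.35 e at the transition state of the hydroxy member.

How evenly do the bonds change within each member? For the hydrogen transfer, C8-H8 and C6-H8 are about equally far along at the transition state of the methyl member, and at the transition state of the methyl member, C6-C9 and C8-H8 are about equally far along. Likewise, C8-H8 and C6-H8 are about equally far along at the transition state of the hydroxy member.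

Where does the step end? For the two sets of products, the reaction energy in electronic energy between the minima at the two ends of the path at ωB97M-V/def2-TZVP//B3LYP-D3(BJ)/def2-SVP in the gas phase for the methyl member, 27.2 kcal/mol, and that for the hydroxy member, 28.0 kcal/mol, are about the same.

A second pair of barriers closes the account. The methyl member has a 58.6 kcal/mol barrier in electronic energy above the minimum at the reactant end of the path at B3LYP-D3(BJ)/def2-SVP in the gas phase for the methyl member. The hydroxy member has a 62.1 kcal/mol barrier in electronic energy above the minimum at the reactant end of the path at B3LYP-D3(BJ)/def2-SVP in the gas phase for the hydroxy member.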